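Good morning, everyone. Take the reaction as drawn, `CC(C)O[C:1](=[CH2:5])[CH2:2][S@@:6](C)=[O:3]>>CC(C)O[C:1]([CH2:5][O:3][S:6]C)=[CH2:2]`, and read the groups at the reacting atoms. What does C1 carry? It carries an isopropoxy group, joined through its ether oxygen, and it holds a double bond to C5, a bare methylene end. Its remaining bond goes to C2, a methylene carbon, and C2 is the link between the alkene and the sulfur. What sits on S6? You find three groups: C2, a methyl group, and O3, drawn with a double bond to sulfur. S6 is also drawn as a stereocentre on the left of the arrow. C5 bears two hydrogens and nothing else, and C2 bears two hydrogens beside its bonds to C1 and S6. The isopropoxy group stands on C1 on both sides of the arrow, and the methyl group stands on S6 on both sides.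

The step drawn here, read from left to right, is a [2,3]-sigmatropic rearrangement of an allylic sulfoxide or selenoxide (the Mislow-Evans type).

Now walk through the changes, atom by atom. Which bond is new? C5-O3 forms, so the oxygen on sulfur becomes attached to the methylene end of the alkene. Which bond goes? C2-S6 breaks, so the sulfur leaves the carbon that held it on the left of the arrow. One bond forms, then, and one breaks. What becomes of the bonds in between? C1-C2 rises to a double bond, and C5-C1 drops to a single bond. The double bond at C1 therefore has a new partner: C5 on the left, C2 on the right. C2 is now the bare methylene end, and C1 still holds the isopropoxy group.

And the sulfur? S6-O3 drops to a single bond. On the right of the arrow, S6 has two single bonds, one to O3 and one to the methyl group, and it is drawn with no stereocentre. Read the product along its chain and you pass from C1 to C5, from C5 to O3, from O3 to S6, and on to the methyl group. Which atoms take part in all this? They are C1, C2, S6, O3 and C5, and at the saddle point these reacting atoms form a ring of five atoms.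

Counted from the minimum at the reactant end of the path, the energies are electronic, at B3LYP-D3(BJ)/def2-SVP in the gas phase; how far a bond has come is measured by the share made of its change in Wiberg bond order from end to end of the path. 16.6 kcal/mol is the barrier, -7.1 kcal/mol the reaction energy. The saddle point in numbers: C5-O3 2.07 Å (bond order 0.36) and C2-S6 2.58 Å (bond order 0.29). 51%: so far, on the mean, the two forming and breaking bonds have come at the saddle point; over 96 steps of the class, computed alike, the median is 45%, and the middle eight tenths run from 39% to 49%: this step lies over the upper end of that span. Halved at the median of their reaction energies, -10.2 kcal/mol, these steps show a median of 43% at the saddle points of the more downhill half and of 47% in the other half: in this class the bonds have come less far at the saddle points of the more downhill steps; this step is of the less downhill half. Beside two other classes computed alike, from the most downhill on, each with its median reaction energy and the median of how far the bonds have come at its saddle points: 39 steps of the kind a 1,3-dipolar cycloaddition of a nitrile imine to an imine: -52.4 kcal/mol, 21%; this step's own class, 96 steps: -10.2 kcal/mol, 45%; 76 steps of the kind an uncatalysed transfer of two hydrogens from an alcohol to an imine: +3.8 kcal/mol, 52%. Within 6 points of the median of this step's class: there lie eight of ten or more of its steps, and so much a next step of the class has to allow for; less far the more downhill that next step is. A basis as small as def2-SVP describes oxidised sulfur poorly. On the same geometries the more reliable ωB97M-V/def2-TZVP gives this step a barrier of 32.2 kcal/mol and a reaction energy of +4.2 kcal/mol. In electronic energy the step is therefore uphill, not downhill. At ωB97M-V/def2-TZVP the median reaction energy for this step's class would be about -1 kcal/mol in place of -10.2 kcal/mol. By experiment, the equilibrium between an allylic sulfoxide and its sulfenate usually lies on the side of the sulfoxide.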